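Notes to self on the lactam fragmentation. Start with who sits where in `N#Cc1cccc([N:2]2[CH2:1][CH2:9][C:3]2=O)c1>>N#Cc1cccc([N:2]=[C:3]=O)c1.[CH2:1]=[CH2:9]`. N2 is the ring nitrogen, and it has three neighbours: the aryl ring, the carbonyl carbon C3 and the methylene carbon C1. C3 holds the carbonyl oxygen and is also joined to the other methylene carbon, C9. C1 and C9 are bonded to each other and carry two hydrogens apiece, with nothing else on them. So the reactant is a four-membered lactam with an aryl group on its nitrogen, and the ring runs N2, C1, C9, C3 and back to N2. The cyano group stands meta to the aryl carbon bonded to N2. None of its atoms bears a label, the carbonyl oxygen bears none either, and no bond of the aryl ring changes.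

Now the other end. There are two fragments: the aryl isocyanate `N#Cc1cccc([N:2]=[C:3]=O)c1` and ethene `[CH2:1]=[CH2:9]`. The aryl group is still on N2, C3 still holds its oxygen, and N2 and C3 are still bonded to each other. Ethene consists of C1 and C9 and their hydrogens.

To get from one end to the other, walk round the ring. Of its four bonds, two are cut, C9-C3 and C1-N2, and these two lie opposite each other in the ring. The remaining two are C9-C1 and N2-C3, and each rises to a double bond. So the ring is gone and one molecule becomes two, with no hydrogen moving and no new bond between atoms that were apart. How high is the climb to the saddle point between these two ends?

Energies are electronic, at B3LYP-D3(BJ)/def2-SVP; the barrier is counted from the minimum at the reactant end of the path; each number in a solvent rests on single points at the gas-phase geometries and is set against the gas phase; 0.5 kcal/mol or less counts as about the same. For splitting the ring, the calculation gives a barrier of 57.9 kcal/mol in the gas phase. In acetonitrile the conductor-like model raises the barrier by 0.2 kcal/mol and SMD raises it by 0.7 kcal/mol: the first counts as about the same as in the gas phase. In toluene the conductor-like model raises the barrier by 0.1 kcal/mol and SMD raises it by 0.8 kcal/mol: the first counts as about the same as in the gas phase. Acetonitrile and toluene leave the barrier about where the other does, 0.1 kcal/mol apart, both in the conductor-like model. Charges are IAO charges. The labelled atoms are the two ring methylene carbons C1 and C9, the ring nitrogen N2 and the carbonyl carbon C3; at them C9-C3 and C1-N2 break, and C9-C1 and N2-C3 each rise to a double bond. Signs aside, the labelled atoms bear 0.26 e more charge at the transition state than at the reactant end of the path. Take 100 steps computed alike whose labelled atoms bear over 0.10 e more charge, signs aside, at the transition state: acetonitrile in the conductor-like model lowers the barrier in 64 of them, leaves it about the same in 21 and raises it in 15; this step is among the 21 with about the same barrier; in SMD acetonitrile raises this step's barrier.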